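`C[BH-:5](C)/[O+:2]=[CH:7]/c1ccc(F)cc1`

Boron B5 carries two methyl groups and H5, and a bond joins it to O2. O2 is drawn with a double bond to C7, and C7 bears its own hydrogen and a para-fluorophenyl ring. B5 has the formal negative charge and O2 the formal positive one. The step as drawn is `C[BH-:5](C)/[O+:2]=[CH:7]/c1ccc(F)cc1>>C[B:5](C)[O:2][CH2:7]c1ccc(F)cc1`.

The step drawn here, read from left to right, is a hydride shift from boron to carbon in the Lewis adduct of a borane and a carbonyl compound.

Which bonds have to change? Comparing the two sides, H5-C7 forms and B5-H5 breaks. O2 stays bonded to B5, and C7-O2 drops to a single bond.

What should set the height of the barrier? The forecaster reasoned that the two methyl groups make the hydride on B5 more willing to leave. It thought C7 strongly electrophilic. The forecaster expected the net effect of the ring to be small. It judged that the main cost would be the cyclic transition state.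

What should the transition state look like? Charges are IAO charges and bond orders are Wiberg bond orders in the IAO basis, at B3LYP-D3(BJ)/def2-SVP. The forecaster reasoned that the step should give up much energy. It expected B5-H5 to be stretched and H5-C7 to stay long at the transition state. The forecaster also expected B5-H5 to have moved further in bond order from its start than H5-C7 toward its end.

How long are the two bonds at the saddle point? The optimised structures have B5-H5 measuring 1.23 Å at the reactant end of the path and H5-C7 measuring 1.10 Å at the product end of the path. Between these two ends, the calculation locates H5-C7 at 1.93 Å and B5-H5 at 1.27 Å at the transition state. The forecast of 1.50 Å for H5-C7 is 0.43 Å shorter than the calculated value. On the boron side, the forecast of 1.32 Å for B5-H5 is 0.05 Å longer than the calculated value and counts as a hit.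

How far has each bond come? H5-C7 has made 11% of its change in bond order, and B5-H5 has made 18% of its change in bond order. The blind forecast that B5-H5 would be further along than H5-C7 at the transition state has the numbers leaning in its favour: they put B5-H5 ahead, though not by enough on every measure for a firm call. On average the two forming and breaking bonds stand at 15% of their change in bond order at the transition state, and the transition state is early.

What of the bonds to O2? The saddle point carries a C7-O2 bond order of 1.40 at the transition state and a B5-O2 bond order of 0.53.

What does the path look like as a whole? The path runs in one stage, through a saddle point with a single imaginary frequency of 281i cm-1.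

How high is the climb? What follows is electronic energy at ωB97M-V/def2-TZVP on geometries from B3LYP-D3(BJ)/def2-SVP in the gas phase wherever nothing else is named, with each barrier counted from the minimum at the reactant end of the path. For this step the calculation gives a barrier of 12.2 kcal/mol in electronic energy above the minimum at the reactant end of the path at ωB97M-V/def2-TZVP//B3LYP-D3(BJ)/def2-SVP in the gas phase. The blind forecast of 10.0 kcal/mol for the barrier in electronic energy above the minimum at the reactant end of the path at ωB97M-V/def2-TZVP//B3LYP-D3(BJ)/def2-SVP in the gas phase lies 2.2 kcal/mol under the calculated value.

Where does the step end? Its two minima are separated by a -40.8 kcal/mol reaction energy in electronic energy between the minima at the two ends of the path at ωB97M-V/def2-TZVP//B3LYP-D3(BJ)/def2-SVP in the gas phase.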